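Picture what the forecaster thought on seeing `[O:7]=[CH:8]C[C:1]1([OH:5])[CH:9]=CC1` next to `[O:5]=[C:1]1CC=[CH:9][CH:8]([OH:7])C1`: it pictured a neutral transfer running through a cycle made of H5, O5, C1, C9, C8 and O7. You can read the bookkeeping off the drawings yourself. The hydroxyl group sits on C1, a member of the four-membered ring, and the aldehyde hangs one methylene away. O5-H5 breaks and O7-H5 forms. C1-C9 breaks and C8-C9 forms. C1-O5 rises to a double bond, C8-O7 drops to a single bond, and a six-membered ring stands where the four-membered one was.

How high would the climb be? The forecaster reasoned that opening the small ring should release energy and make the step strongly exothermic. It reasoned that the vinylic carbon would keep its double bond while attacking the aldehyde carbon, and that the arriving hydrogen should make that carbon a better target. The forecaster thought both features should pull the barrier down. Against that, it argued that a neutral event with no catalyst would have to pay for all four bond changes at once. Where would the saddle point lie? The forecaster reasoned that a hydrogen passing between two oxygens should sit close to symmetric, and that the new carbon-carbon bond would still be long. Its committed guess was that the transition state would be central.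

Now to the optimised saddle point, where the reacting atoms form a ring of six. Start with the new carbon-carbon contact: the geometry has a C8-C9 distance of 2.25 Å at the transition state, against a C8-C9 distance of 1.51 Å at the product end of the path. The blind forecast of 2.15 Å for C8-C9 at the transition state came out 0.10 Å too short, which counts as a hit. What about the bond it replaces? The calculation finds a C1-C9 distance of 2.20 Å, starting from a C1-C9 distance of 1.53 Å at the reactant end of the path.

Next, where is the hydrogen? You find an O5-H5 distance of 1.06 Å at the transition state and an O7-H5 distance of 1.49 Å. On that second distance, the forecast of 1.25 Å for O7-H5 came out 0.24 Å too short.

Lengths tell you where the atoms are; how far has the bonding itself moved? A word on definitions: charges are IAO charges and bond orders are Wiberg bond orders in the IAO basis, at B3LYP-D3(BJ)/def2-SVP. For the ring bond, C1-C9 has made 68% of its change in bond order at the transition state, while C8-C9 has made 35% of its change in bond order. For the hydrogen's two partners, O5-H5 has made 25% of its change in bond order and O7-H5 has made 24% of its change in bond order. Over the set, on average the four forming and breaking bonds stand at 38% of their change in bond order. As to the place of the saddle point on the path, the blind forecast that the transition state would be central does not hold: the saddle point is early.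

That leaves the energies, and you need the convention for them: barriers are counted from the minimum at the reactant end of the path; unless something else is named they are given in electronic energy, in the gas phase, at ωB97M-V/def2-TZVP//B3LYP-D3(BJ)/def2-SVP. From end to end the step comes with a reaction energy of -29.8 kcal/mol in electronic energy between the minima at the two ends of the path at ωB97M-V/def2-TZVP//B3LYP-D3(BJ)/def2-SVP in the gas phase. How high is the climb? On the level of the geometry itself you get a barrier of 46.5 kcal/mol in electronic energy above the minimum at the reactant end of the path at B3LYP-D3(BJ)/def2-SVP in the gas phase. A second functional yields a barrier of 51.9 kcal/mol in electronic energy above the minimum at the reactant end of the path at M06-2X/def2-TZVP//B3LYP-D3(BJ)/def2-SVP in the gas phase. The reference value is a barrier of 51.4 kcal/mol in electronic energy above the minimum at the reactant end of the path at ωB97M-V/def2-TZVP//B3LYP-D3(BJ)/def2-SVP in the gas phase. Set beside this number, the blind forecast of 32.0 kcal/mol for the barrier in electronic energy above the minimum at the reactant end of the path at ωB97M-V/def2-TZVP//B3LYP-D3(BJ)/def2-SVP in the gas phase came out 19.4 kcal/mol too low.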